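The bonds to be made and the bonds to be given up, atom by labelled atom, can be read from this reaction: `[CH:4]#[N+:6][NH-:7].C[C:8](c1ncco1)=[O:2]>>C[C@:8]1(c2ncco2)[NH:7][N:6]=[CH:4][O:2]1`. The step drawn here, read from left to right, is a 1,3-dipolar cycloaddition of a nitrile imine to a carbonyl group. Two bonds form, C4-O2 and N7-C8. C4-N6 drops to a double bond, and O2-C8 drops to a single bond. No bond is lost outright as drawn: atoms joined in the reactants stay joined in the product.

The nitrile imine `[CH:4]#[N+:6][NH-:7]` is a chain of three heavy atoms, C4, N6 and N7. C4 is the carbon end: it bears one hydrogen and is triply bonded to N6. N6 stands in the middle, bears no hydrogen and carries the formal positive charge. N7 is the nitrogen end: it bears one hydrogen and the formal negative charge. The molecule has no substituent beyond those two hydrogens.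

The partner `C[C:8](=[O:2])c1ncco1` is a ketone. Its carbonyl carbon C8 is double-bonded to O2 and carries two groups: a methyl group and an oxazole ring, a five-membered ring of one oxygen, one nitrogen and three carbons. The ring is attached through its carbon that lies between its oxygen and its nitrogen. None of the ring atoms carries a label, and none takes part in the bond changes.

The product `C[C@:8]1(c2ncco2)[NH:7][N:6]=[CH:4][O:2]1` holds a new five-membered ring made of C8, N7, N6, C4 and O2. C8 now bears the methyl group, the oxazole ring, O2 and N7, and it is drawn as a stereocentre. C4 and N7 each keep their hydrogen, and the formal charges are gone.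

The geometries come from B3LYP-D3(BJ)/def2-SVP; the barriers, electronic energies in the gas phase, count from the separated molecules. This step's barrier is 5.8 kcal/mol at B3LYP-D3(BJ)/def2-SVP and 7.8 kcal/mol at ωB97M-V/def2-TZVP: it moves by +2.0 kcal/mol. Of its class 39 steps are computed alike: for them that move has a median of +2.4 kcal/mol, and eight of ten lie between +1.5 kcal/mol and +4.5 kcal/mol: this step lies inside that span. A next step of this class computed alike: its barrier at B3LYP-D3(BJ)/def2-SVP plus the class's median, give or take 2.1 kcal/mol, is what to expect at ωB97M-V/def2-TZVP: it held in eight of ten or more of these steps. For this step the sum is 8.2 kcal/mol and the barrier at ωB97M-V/def2-TZVP 7.8 kcal/mol: 0.4 kcal/mol apart, within the allowance; taken as it is, the barrier at B3LYP-D3(BJ)/def2-SVP misses that at ωB97M-V/def2-TZVP by 2.0 kcal/mol; this step is one of the 39 steps counted.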